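`C=C[C:6]#[N+:2][O-:7].C[C@H](Br)[CH:3]=[O:9]`

Notes for later. Start with the drawing. On the left, C6 carries a vinyl group and is triple-bonded to N2. N2 carries the formal positive charge and is bonded to O7, which carries the formal negative charge. The other molecule is an aldehyde: C3 is double-bonded to O9 and carries one hydrogen. Next to C3 stands a stereocentre with a methyl group, a bromine and a hydrogen. The two carbons to look at are C6 and C3, the two oxygens O7 and O9.

Written out with labels, the step is `C=C[C:6]#[N+:2][O-:7].C[C@H](Br)[CH:3]=[O:9]>>C=C[C:6]1=[N:2][O:7][C@H:3]([C@H](C)Br)[O:9]1`. As drawn, from left to right, this step is a 1,3-dipolar cycloaddition of a nitrile oxide to a carbonyl group.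

Two bonds form: C6-O9 and O7-C3. They tie the C6, N2, O7 unit at both its ends to the carbonyl group. The drawn product holds a five-membered ring, and C3 is drawn there as a new stereocentre. O9-C3 drops to a single bond, and C6-N2 goes from a triple bond as drawn to a double bond. The two formal charges are gone on the right. The vinyl group and the carbon with the bromine come through as drawn, with no bond of theirs changing.

Next, the path between the two drawings, with energies and bond orders. What follows is electronic energy at B3LYP-D3(BJ)/def2-SVP in the gas phase wherever nothing else is named, with each barrier counted from the complex of the two partners. By bond order is meant the Wiberg bond order in the IAO basis.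

The atoms to watch are C6 and O9 on one side, O7 and C3 on the other. At 4% of the stretch of the path in which the bonds change the electronic energy at B3LYP-D3(BJ)/def2-SVP in the gas phase is 7.5 kcal/mol above the complex of the two partners, with C6-O9 at 2.39 Å (bond order 0.05), O7-C3 at 2.41 Å (0.09).

Where does the transition state lie? The transition state lies at 42% of the stretch of the path in which the bonds change.

How high is it? In the calculation the climb comes out as a barrier of 15.6 kcal/mol in electronic energy above the complex of the two partners at B3LYP-D3(BJ)/def2-SVP in the gas phase. Beside it stands a barrier of 16.1 kcal/mol in electronic energy above the complex of the two partners at ωB97M-V/def2-TZVP//B3LYP-D3(BJ)/def2-SVP in the gas phase.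

How far have the two forming bonds come there? The two forming bonds have made 31% of their change in bond order at the transition state, on average: by that measure (under 40% early, over 60% late) it is early; where it lies on the way, in per cent of the stretch, is another measure. Along the path the bonds change in one stage.

Next stop: C6 with O9 and O7 with C3 once more. At 50% of the stretch of the path in which the bonds change the electronic energy at B3LYP-D3(BJ)/def2-SVP in the gas phase is 14.8 kcal/mol above the complex of the two partners, with C6-O9 at 1.87 Å (bond order 0.42), O7-C3 at 2.05 Å (0.38). The point at 50% of that stretch is not the path's end: its energy stands 40.6 kcal/mol above the minimum at the product end of the path. The calculation gives a reaction energy in electronic energy between the minima at the two ends of the path at B3LYP-D3(BJ)/def2-SVP in the gas phase that comes to -25.8 kcal/mol. B3LYP-D3(BJ)/def2-SVP puts this step's reaction energy too high: on the same geometries ωB97M-V/def2-TZVP gives -35.5 kcal/mol.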